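Let us start with the drawing, `C[C@@:9]1(c2ccc(F)cc2)[CH2:1][C:3](=O)[O:8]1`, and ask what sits on or next to the atoms that react. C9 carries a methyl group and a para-fluorophenyl group, and it is bonded to the ring oxygen O8. C1 is a plain methylene group joined to C9 on one side and to C3 on the other. C3 is a carbonyl carbon, and its single bond to O8 brings you back round to C9. The ring has four members. Now look at the other side of the arrow, where you find `[CH2:1]=[C:9](C)c1ccc(F)cc1` and `O=[C:3]=[O:8]`. What must change to get there? Two bonds break, C1-C3 and C9-O8. C1-C9 rises to a double bond, and O8-C3 rises to a double bond in the carbon dioxide that leaves.

So what would you expect from these structures alone? The forecaster reasoned that the two ring bonds would open in a single passage, with one transition state and no intermediate. The forecaster argued that the stability of carbon dioxide and the aryl group on C9 would pull the barrier down. It reasoned that positive charge building on C9 should be stabilised by the aryl ring and the methyl group. The forecaster concluded that C9-O8 should therefore break first and that C1-C3 should lag. In the forecaster's view the transition state should sit roughly midway along the path.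

Now walk the path from the reactant end. One convention comes in before any number: unless something else is named, an energy here is an electronic energy at B3LYP-D3(BJ)/def2-SVP in the gas phase, and a barrier is counted from the minimum at the reactant end of the path. A second one goes with the bonds: bond orders are Wiberg bond orders in the IAO basis. Keep your eye on two things at each point, the distance across each breaking ring bond and its bond order.

Here are both ring bonds close to the reactant end: at 1% of the stretch of the path in which the bonds change the electronic energy at B3LYP-D3(BJ)/def2-SVP in the gas phase is 7.0 kcal/mol above the minimum at the reactant end of the path, with C1-C3 at 1.51 Å (bond order 0.95), C9-O8 at 1.63 Å (0.79). Where along this stretch is the highest point? The transition state lies at 55% of the stretch of the path in which the bonds change. The blind forecast that the transition state would be central holds: judged by how far the bond changes have come, the transition state is central.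

And how high is it? The calculation finds a barrier in electronic energy above the minimum at the reactant end of the path at B3LYP-D3(BJ)/def2-SVP in the gas phase that comes to 30.0 kcal/mol. Beside it stands a barrier in electronic energy above the minimum at the reactant end of the path at ωB97M-V/def2-TZVP//B3LYP-D3(BJ)/def2-SVP in the gas phase that comes to 36.6 kcal/mol. On the height of the climb, the blind forecast of 33.0 kcal/mol for the barrier in electronic energy above the minimum at the reactant end of the path at B3LYP-D3(BJ)/def2-SVP in the gas phase came out 3.0 kcal/mol too high.

Do the two ring bonds change together, or one after the other? Each has its own mark on the path. C9-O8 is half changed at 36% of the stretch of the path in which the bonds change, while C1-C3 is half changed at 66% of that stretch. The sequence: the blind forecast that C9-O8 would change before C1-C3 along the path holds: along the path C1-C3 lags behind C9-O8.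

Is there a resting place for the atoms anywhere on the way? The forecast that the path would run in one stage holds: the path runs in one stage.

Now go to the product end of the stretch and read the two ring bonds once more: at 98% of the stretch of the path in which the bonds change the electronic energy at B3LYP-D3(BJ)/def2-SVP in the gas phase is 4.4 kcal/mol above the minimum at the reactant end of the path, with C1-C3 at 2.26 Å (bond order 0.09), C9-O8 at 2.53 Å (0.01).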